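`C[C:2](C)=[CH2:5].[H]/N=[CH:1]\[C:3](C)(O)[OH:8]`

The bonds to be made are C5-H8 and C2-C1, and the bonds to be broken are H8-O8 and C1-C3, in this reaction as drawn: `C[C:2](C)=[CH2:5].[H]/N=[CH:1]\[C:3](C)(O)[OH:8]>>C[C:3](O)=[O:8].[H]/N=[CH:1]\[C:2](C)(C)[CH3:5]`. A carbon-carbon bond forms, a carbon-hydrogen bond forms, a carbon-carbon bond breaks, a hydrogen-oxygen bond breaks, a carbon-oxygen single bond becomes a double bond and a carbon-carbon double bond becomes a single bond: this step and the other members of its class, steps that start from two molecules, taken from a public data set and computed anew, share this pattern of bonds. Of a structure only the changing bonds, and which of them have an atom in common, decide on membership; 10 non-hydrogen atoms is the largest member's size. One molecule, `[CH2:5]=[C:2](C)C`, is isobutene, a simple alkene. Its C2 carries two methyl groups and is double-bonded to C5, a methylene end with two hydrogens. The other molecule is `[H]/N=[CH:1]\[C:3](C)(O)[OH:8]`. Its C1 bears one hydrogen and a double bond to a nitrogen, and that nitrogen carries a hydrogen of its own. C3, the neighbour of C1, bears a methyl group, a plain hydroxyl group and the oxygen O8, and O8 holds H8 as the hydrogen of a second hydroxyl group. H8 changes partners: H8-O8 breaks and C5-H8 forms, so H8 ends up on the methylene carbon. C1 changes partners as well: C1-C3 breaks and C2-C1 forms, so the carbon of the imine group ends up on C2. C3-O8 rises to a double bond and C2-C5 drops to a single bond. At the saddle point the reacting atoms C1, C2, C3, C5, O8 and H8 form a ring of six atoms. The products are `C[C:3](=[O:8])O`, acetic acid, in which C3 now bears a double bond to O8, and `[H]/N=[CH:1]\[C:2](C)(C)[CH3:5]`, in which C2 bears C1 and three methyl groups, C5 being one of them with H8 as its new hydrogen. In this class two molecules meet at the saddle point; its barriers here are measured from the separated molecules, at B3LYP-D3(BJ)/def2-SVP, gas phase, on that level's own geometries and harmonic frequencies. A barrier with zero-point energy is the electronic barrier plus the change in the energy that vibrations retain at absolute zero. This step's barrier goes from 50.6 kcal/mol in electronic energy to 48.9 kcal/mol with zero-point energy: by -1.7 kcal/mol. -2.2 kcal/mol is the median correction over 67 of the class's steps, and -3.3 kcal/mol to -1.3 kcal/mol holds four in five of them; the step told here lies inside that range. With only the electronic barrier of a further step in hand: take off 2.2 kcal/mol, keep 1.1 kcal/mol as margin; at least four of five counted steps lay inside. Applied here the rule yields 48.4 kcal/mol, the calculation 48.9 kcal/mol; that leaves 0.5 kcal/mol, which is inside the margin. On the same geometries the more reliable ωB97M-V/def2-TZVP gives this step an electronic barrier of 63.9 kcal/mol.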